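The azide `N#Cc1cccc([N:9]=[N+:7]=[N-:3])c1` is a chain of three nitrogens: N9 is bonded to a benzene ring that bears a cyano group at the meta position, N7 stands in the middle with the formal positive charge, and N3 is the terminal atom with the formal negative charge. The alkene `CS(=O)(=O)[C:4](C)=[CH2:8]` has two different ends: C4 carries a methyl group and a methylsulfonyl group, while C8 is a methylene end with two hydrogens and no other substituent. The reaction as drawn is `N#Cc1cccc([N:9]=[N+:7]=[N-:3])c1.CS(=O)(=O)[C:4](C)=[CH2:8]>>CS(=O)(=O)[C@:4]1(C)[N:3]=[N:7][N:9](c2cccc(C#N)c2)[CH2:8]1`. As drawn, from left to right, this step is a 1,3-dipolar cycloaddition of an azide to an alkene. Two bonds form, N9-C8 and N3-C4, and the product is a ring of five atoms: C4, N3, N7, N9 and C8. In that ring N9 keeps the aryl group, C4 keeps both the methyl and the methylsulfonyl group and is a stereocentre as drawn, and C8 is a ring methylene. In the drawing, C8-C4 drops to a single bond, and N9-N7 drops to a single bond as well.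

Throughout, unless the sentence names something else, read every energy as electronic energy at B3LYP-D3(BJ)/def2-SVP in the gas phase and every barrier as measured from the complex of the two partners. Likewise, bond orders are Wiberg bond orders in the IAO basis and charges are IAO charges. Where along the stretch does the transition state lie? In the calculation, 43% of the stretch of the path in which the bonds change lies before the transition state. How high does it stand? The climb to it comes out as a barrier of 20.3 kcal/mol above the complex of the two partners, in electronic energy at B3LYP-D3(BJ)/def2-SVP in the gas phase. Beside that figure stands a barrier of 24.0 kcal/mol above the complex of the two partners, in electronic energy at ωB97M-V/def2-TZVP//B3LYP-D3(BJ)/def2-SVP in the gas phase. How far have the bond changes come at this saddle point? Judged by how far the bond changes have come at the transition state, 33% on average (under 40% early, over 60% late), the transition state is early; the per cent of the stretch says where it lies on the way, which is another measure. The bonds to inspect at the transition state are N9-C8, on the aryl side, and N3-C4, on the side of the methylsulfonyl group: 43% into the stretch of the path in which the bonds change, the electronic energy at B3LYP-D3(BJ)/def2-SVP in the gas phase stands at 20.3 kcal/mol above the complex of the two partners; N9-C8 is 2.14 Å long (bond order 0.33), N3-C4 is 2.19 Å long (0.32). Which of the two new bonds, N9-C8 or N3-C4, has come further at the transition state? N9-C8 and N3-C4 are about equally far along at the transition state. And over the whole stretch, do N9-C8 and N3-C4 change one after the other or in concert? Along the path N9-C8 and N3-C4 change together. By what point of the stretch has each of them made half of its change? N9-C8 has made half of its change by 56% of the stretch of the path in which the bonds change, and N3-C4 has made half of its change by 56% of that stretch. Next, the atoms to look at are once more N9 and C8, then N3 and C4: 75% into the stretch of the path in which the bonds change, the electronic energy at B3LYP-D3(BJ)/def2-SVP in the gas phase stands at 7.6 kcal/mol above the complex of the two partners; N9-C8 is 1.80 Å long (bond order 0.73), N3-C4 is 1.83 Å long (0.73). From the point at 75% of that stretch the energy has 31.7 kcal/mol yet to fall to the minimum at the product end of the path. For the step as a whole, the calculation gives a reaction energy of -24.1 kcal/mol between the minima at the two ends of the path, in electronic energy at B3LYP-D3(BJ)/def2-SVP in the gas phase.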